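`CCC(=O)[C:6]1=[CH:4][O:1][C:5]1(C)C>>CCC(=O)[C:6]([CH:4]=[O:1])=[C:5](C)C`

`CO[C:6]1=[CH:4][O:1][C:5]1(C)C>>CO[C:6]([CH:4]=[O:1])=[C:5](C)C`

Taken from left to right as drawn, the one reaction is a four-electron ring opening of a 2H-oxete and so is the other.

The single change between the two structures is the group on C6: the propanoyl member carries a propanoyl group there, the methoxy member a methoxy group. The propanoyl group is joined to C6 through its carbonyl carbon, the methoxy group through its oxygen. On the left-hand side of each reaction stands a four-membered ring made of O1, C4, C6 and C5. C4 bears one hydrogen, C5 two methyl groups. On the right-hand side the ring is open: the same atoms form a chain, with C4 and O1 as an aldehyde group on C6. Across the arrow, for both members alike, O1-C5 breaks. O1-C4 rises to a double bond. C6-C5 rises to a double bond. C4-C6 drops to a single bond. On either side the changed group is attached directly to C6, an atom whose bonds change, and that atom is the neighbour of C4 and of C5.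

Only the kind of energy changes; level and medium stay B3LYP-D3(BJ)/def2-SVP and the gas phase; right-hand side less left-hand side, taken between the reactant and the product, each at its lowest located minimum: that is either member's reaction energy; structures are not part of the comparison: reactants and products are those of B3LYP-D3(BJ)/def2-SVP, and so are the harmonic frequencies; lower means further towards the negative; at 1.0 kcal/mol or less apart, two reaction energies are too close to call; free energy is meant at 298.15 K, with each molecule as an ideal gas at 1 atm.

For the reaction energy in electronic energy the calculation returns -16.0 kcal/mol for the propanoyl member and -26.2 kcal/mol for the methoxy member: the methoxy member is lower in reaction energy by 10.2 kcal/mol.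

In free energy the propanoyl member shows a reaction energy of -17.7 kcal/mol, the methoxy member one of -28.3 kcal/mol; the difference comes to 10.6 kcal/mol, and the lower value belongs to the methoxy member.

On paper, the methoxy member's reaction forwards and the propanoyl member's backwards add up to an exchange, whose energy is the methoxy member's reaction energy less the propanoyl member's.

The step from electronic energy to free energy changes the reaction energy of the propanoyl member by -1.7 kcal/mol and that of the methoxy member by -2.1 kcal/mol: the difference goes from -10.2 kcal/mol to -10.6 kcal/mol, a change of 0.4 kcal/mol.

In this class, where 368 pairs of 264 reactions are counted, by size, reaction energies shift by 1.4 kcal/mol in the median and differences change by 0.4 kcal/mol; eight in ten differences change by no more than 0.7 kcal/mol; a lower member can be named in electronic energy in 303 pairs: in free energy the same member is lower in 290, the other in none, and the call is too close in 13; that count includes this pair.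

For one more pair from the class, the difference in electronic energy serves as the estimate in free energy, to within 0.7 kcal/mol eight times out of ten; the lower member stays the lower in 290 of 303 pairs that can be ranked; the 0.4 kcal/mol of a difference compares with 1.4 kcal/mol for a reaction energy on its own: at least double; agreement between the two settings is counted; the accuracy of the harmonic treatment is a separate matter.

This pair's own difference changes by 0.4 kcal/mol between the two settings, within the rule's 0.7 kcal/mol; the methoxy member stays the lower member, in electronic energy and in free energy.

How often such an estimate holds was counted on some computed cases of the class; for further cases it may hold less often.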